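`C/[CH:9]=[N:7]\N.N=[C:6]=[O:5]`

Acetaldehyde hydrazone carries a methyl group and one hydrogen on C9 and an amino group on N7, and isocyanic acid carries a nitrogen with one hydrogen on its central carbon C6, as the reaction `C/[CH:9]=[N:7]\N.N=[C:6]=[O:5]>>[H]/N=[C:6]1/[O:5][CH:9](C)[N:7]1N` draws them. This step is classed by the bonds that change in it: a carbon-nitrogen bond forms, a carbon-oxygen bond forms, a carbon-nitrogen double bond becomes a single bond and a carbon-oxygen double bond becomes a single bond; the other members are steps that start from two molecules, taken from a public data set and computed anew, that share this pattern. In the steps of one class the same bonds change and the same ones share an atom; the members have at most 9 non-hydrogen atoms. In the hydrazone `C/[CH:9]=[N:7]\N`, C9 and N7 are the two ends of a carbon-nitrogen double bond. In isocyanic acid `N=[C:6]=[O:5]`, C6 stands between two double bonds, one to O5 and one to the nitrogen that bears the hydrogen. The step joins the two molecules across the double bond of the hydrazone and the C6-O5 double bond. The new bond N7-C6 links the imine nitrogen to the central carbon, and the new bond C9-O5 links the imine carbon to the oxygen. C6-O5 drops to a single bond, and C9-N7 drops to a single bond. At the saddle point the reacting atoms form a ring of four atoms. The product `[H]/N=[C:6]1/[O:5][CH:9](C)[N:7]1N` holds a new four-membered ring, closed by the two new bonds. In it O5 bears two carbons, C6 bears a double bond to the outer nitrogen, N7 bears the amino group, and C9 bears the methyl group and its hydrogen. Gas phase, electronic energies, barriers from the separated molecules; the geometries come from B3LYP-D3(BJ)/def2-SVP. 44.1 kcal/mol at B3LYP/def2-SVP, 39.9 kcal/mol at B3LYP-D3(BJ)/def2-SVP: this step's barrier moves by -4.2 kcal/mol between the two. Of its class 88 steps are computed alike: for them that move has a median of -4.7 kcal/mol, and eight of ten lie between -5.9 kcal/mol and -3.9 kcal/mol: this step lies inside that span. A next step of this class computed alike: its barrier at B3LYP/def2-SVP plus the class's median, give or take 1.2 kcal/mol, is what to expect at B3LYP-D3(BJ)/def2-SVP: it held in eight of ten or more of these steps. Left as it stands, this step's 44.1 kcal/mol at B3LYP/def2-SVP lies 4.2 kcal/mol from its barrier at B3LYP-D3(BJ)/def2-SVP; the class's median added gives a sum of 39.4 kcal/mol, 0.5 kcal/mol away: within the allowance. The 88 steps counted include this step.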